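The reactant `O=[S@@:9]1[CH2:2][C:1](F)=[CH:3][CH2:5][O:6]1` is a six-membered ring that holds one sulfur atom, one ring oxygen atom and four carbon atoms. S9 carries an oxygen atom outside the ring and is bonded inside it to the methylene carbon C2 and to O6. C2 is joined to C1, which bears the fluorine atom and is drawn with a double bond to C3. C3 carries one hydrogen atom and is linked to the second methylene carbon, C5, which closes the ring through O6. The fluorine atom therefore sits next to the carbon-sulfur end of the ring, one carbon away from C2, while the carbon-oxygen end at C5 has only the unsubstituted C3 as its neighbour.

The products are `O=[S:9]=[O:6]` and `F[C:1](=[CH2:2])[CH:3]=[CH2:5]`. Reading one side against the other, C2-S9 breaks and C5-O6 breaks. C2-C1 rises to a double bond, and C3-C5 rises to a double bond. C1-C3 drops to a single bond, and O6-S9 rises to a double bond. The six reacting atoms form a ring of six at the transition state, whose shape is endo. Sulfur and O6 leave as one fragment, and the four carbon atoms remain as the fluorinated diene.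

Several things are open. Does the ring come apart in a single passage or by way of an intermediate? Where along the bond changes does the transition state lie? How high is it? And how do the carbon-sulfur and carbon-oxygen bonds stand at given points on the way?

On the course of the path, the path runs in one stage. For what follows, the bond orders are of Wiberg's kind, in the IAO basis. For the energies, the level is B3LYP-D3(BJ)/def2-SVP in the gas phase and the energies are given in electronic energy, unless something else is named; a barrier is counted from the minimum at the reactant end of the path.

The place to start looking is the reactant end, at the two ring bonds that hold the sulfur fragment to the carbon chain: 2% into the stretch of the path in which the bonds change, the electronic energy at B3LYP-D3(BJ)/def2-SVP in the gas phase stands at 4.3 kcal/mol above the minimum at the reactant end of the path; C2-S9 is 1.90 Å long (bond order 0.78), C5-O6 is 1.46 Å long (0.91).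

The next matter is the position of the saddle point. According to the computed path, the transition state lies at 50% of the stretch of the path in which the bonds change, and judged by how far the bond changes have come, the transition state is central. The two breaking bonds can each be located by the place at which their change is midway: C2-S9 is half changed at 48% of the stretch of the path in which the bonds change, and C5-O6 is half changed at 46% of that stretch.

Beyond the saddle point, the same two contacts are the ones to watch, now between a fragment that is becoming sulfur dioxide and a chain that is becoming the diene: 74% into the stretch of the path in which the bonds change, the electronic energy at B3LYP-D3(BJ)/def2-SVP in the gas phase stands at 15.2 kcal/mol above the minimum at the reactant end of the path; C2-S9 is 2.47 Å long (bond order 0.21), C5-O6 is 2.29 Å long (0.14).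

What remains is the height of the passage. The path's own top corresponds to a barrier of 19.7 kcal/mol in electronic energy above the minimum at the reactant end of the path at B3LYP-D3(BJ)/def2-SVP in the gas phase. A single-point evaluation on the same geometries yields a barrier of 23.5 kcal/mol in electronic energy above the minimum at the reactant end of the path at ωB97M-V/def2-TZVP//B3LYP-D3(BJ)/def2-SVP in the gas phase.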